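Before any number, what do the two paths have in common? Both begin from the same pair of molecules, `C#[N+][NH-]` and `C#Cc1ccccn1`. `[CH:3]#[N+:9][NH-:2]` is a chain of three atoms: C3 at one end, N9 in the middle with a formal positive charge, and N2 at the other end with a formal negative charge and a hydrogen. `c1ccc([C:6]#[CH:4])nc1` carries a pyridine ring on C6, and C6 is triply bonded to C4, the terminal carbon with its hydrogen. Both ends of the chain have to attach to the two alkyne carbons, so a ring of five atoms closes in either case, with N2 and N9 as neighbours and with the hydrogen still on N2.

The fork lies in which end meets which carbon. On the substituted carbon at carbon path, `[CH:3]#[N+:9][NH-:2].c1ccc([C:6]#[CH:4])nc1>>c1ccc(-[c:6]2[cH:3][n:9][nH:2][cH:4]2)nc1`, C3-C6 and N2-C4 form. In its product C6 stands between C3 and C4, and neither ring nitrogen touches it. On the substituted carbon at nitrogen path, `[CH:3]#[N+:9][NH-:2].c1ccc([C:6]#[CH:4])nc1>>c1ccc(-[c:6]2[nH:2][n:9][cH:3][cH:4]2)nc1`, C3-C4 and N2-C6 form. In its product C6 stands between N2 and C4, with C3 joined to C4 and N9.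

The drawings settle the atoms and the bonds and leave every energy open. What has to be known? How far have the new bonds come at each transition state? Does one bond of a pair run ahead of its partner? How high is each barrier? And what sets the two transition states apart?

At each transition state the reacting atoms form a ring of five atoms. Any talk of progress needs its measure stated. Bond orders are Wiberg bond orders in the IAO basis and charges are IAO charges, at B3LYP-D3(BJ)/def2-SVP.

How far has the pair come on the substituted carbon at carbon path? C3-C6 stands at 17% of its change in bond order at the transition state of the substituted carbon at carbon path, and N2-C4 stands at 15% of its change in bond order. Do those two figures mark a real difference between the bonds? C3-C6 and N2-C4 are about equally far along at the transition state of the substituted carbon at carbon path.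

The rival path faces the same test. C3-C4 stands at 18% of its change in bond order at the transition state of the substituted carbon at nitrogen path, and N2-C6 stands at 16% of its change in bond order. For this pair too, at the transition state of the substituted carbon at nitrogen path, C3-C4 and N2-C6 are about equally far along. Where do these two points stand on the way from the starting molecules to the products? The transition state is early in both paths.

Next comes the question of height, and before it the terms in which it is put. The level is ωB97M-V/def2-TZVP//B3LYP-D3(BJ)/def2-SVP in the gas phase and the energies are given in electronic energy, unless something else is named; a barrier is counted from the separated molecules. How high is each barrier, then? In the calculation, the barrier in electronic energy above the separated molecules at ωB97M-V/def2-TZVP//B3LYP-D3(BJ)/def2-SVP in the gas phase on the substituted carbon at carbon path, 6.9 kcal/mol, and that on the substituted carbon at nitrogen path, 7.1 kcal/mol, are about the same. A sceptic wants the gap itself, stated as a gap: the barrier in electronic energy above the separated molecules at ωB97M-V/def2-TZVP//B3LYP-D3(BJ)/def2-SVP in the gas phase of the substituted carbon at nitrogen path and that of the substituted carbon at carbon path lie 0.2 kcal/mol apart, which counts as about the same. Can one path be named on that basis? The substituted carbon at carbon path and the substituted carbon at nitrogen path lie too close to name a winner.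

What, then, differs between the two saddle points? C3 meets C6 on the one path and C4 on the other. Does its charge register the change of partner? The charge on C3 at the transition state of the substituted carbon at carbon path, -0.11 e, is more positive than that at the transition state of the substituted carbon at nitrogen path, -0.16 e. N2 swaps partners the opposite way round. And its charge? The charge on N2 at the transition state of the substituted carbon at carbon path, -0.38 e, is more negative than that at the transition state of the substituted carbon at nitrogen path, -0.33 e. The alkyne carbons remain to be checked, and the optimised structures carry -0.07 e on C6 at the transition state of the substituted carbon at carbon path and -0.20 e on C4. The rival saddle point has -0.21 e on C4 at the transition state of the substituted carbon at nitrogen path and -0.05 e on C6.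

The two products differ in where the pyridine ring stands on the new ring. What does that come to in energy? The reaction energy in electronic energy between the separate, relaxed molecules of the two sides at ωB97M-V/def2-TZVP//B3LYP-D3(BJ)/def2-SVP in the gas phase on the substituted carbon at carbon path, -114.8 kcal/mol, is higher than that on the substituted carbon at nitrogen path, -117.2 kcal/mol.

One check remains. And the barriers at the geometry's own level? The barrier in electronic energy above the separated molecules at B3LYP-D3(BJ)/def2-SVP in the gas phase on the substituted carbon at carbon path, 3.9 kcal/mol, and that on the substituted carbon at nitrogen path, 3.4 kcal/mol, are about the same.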